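A forecaster working blind had the drawn structures, the bonds that change, the level and the medium in front of it, and it had no number of the calculation. What it could read was this reaction: `C/[CH:2]=[CH:6]\[CH2:8][O:4]/[CH:7]=[CH:5]/c1cccc(F)c1>>C[C@H:2]([CH:6]=[CH2:8])[C@H:5](c1cccc(F)c1)[CH:7]=[O:4]`. As drawn, from left to right, this step is a Claisen-type [3,3]-sigmatropic rearrangement of an allyl vinyl or allyl aryl ether, sulfide or amine.

In the reactant, O4 stands between C8 and C7. C8 is a methylene group bonded to C6, C6 is double-bonded to C2, and C2 bears a methyl group. C7 is double-bonded to C5, and C5 bears an aryl ring with a fluorine substituent. The atoms C2, C6, C8, O4, C7 and C5 thus make an open chain of six. In the product, C5-C2 forms and O4-C8 breaks. C7-O4 rises to a double bond and C8-C6 rises to a double bond, while C5-C7 drops to a single bond and C6-C2 drops to a single bond. The drawn product is therefore an aldehyde at C7, with C5 carrying the aryl ring and C2 carrying the methyl group and a terminal vinyl group. The ring of six reacting atoms at the transition state is a boat, with those atoms lying roughly as in the boat form of cyclohexane.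

The forecaster reasoned that the aryl ring would delocalize radical-like character developing at C5. It reasoned that this conjugation and the strong new carbonyl group would trim the barrier of a plain aliphatic case. It judged that the boat geometry and the substitution at both termini would add back to that barrier. The forecaster pictured a transition state neither very tight nor very loose. The forecaster expected the C5-C2 contact to be somewhat long because the aryl-bearing terminus should lag. It expected the breaking O4-C8 bond to be clearly stretched. The forecaster concluded that the transition state would be central because both bonds should stand near the middle of their change.

For the energies of this step, the level is ωB97X-D/def2-SVP//B3LYP-D3(BJ)/def2-SVP in the gas phase, the energies are given in free energy (harmonic, 1 M) and a barrier is counted from the reactant at its lowest located minimum, unless something else is named. The ascent to the boat saddle point comes out as a barrier of 37.3 kcal/mol above the reactant at its lowest located minimum, in free energy (harmonic, 1 M) at ωB97X-D/def2-SVP//B3LYP-D3(BJ)/def2-SVP in the gas phase. The blind forecast of 33.0 kcal/mol for the barrier in free energy (harmonic, 1 M) above the reactant at its lowest located minimum at ωB97X-D/def2-SVP//B3LYP-D3(BJ)/def2-SVP in the gas phase turned out 4.3 kcal/mol too low. The step closes with a reaction energy of -13.3 kcal/mol between the reactant and the product, each at its lowest located minimum, in free energy (harmonic, 1 M) at ωB97X-D/def2-SVP//B3LYP-D3(BJ)/def2-SVP in the gas phase.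

The geometry comes next, beginning with the bond that breaks. The path sets out with O4-C8 measuring 1.43 Å at the reactant end of the path. The optimised saddle point has O4-C8 measuring 2.05 Å at the transition state. The forecast of 1.95 Å for O4-C8 turned out 0.10 Å too short, which counts as a hit. The new bond is best read from its other end, where the path finishes with C5-C2 measuring 1.56 Å at the product end of the path. At the saddle point the same pair of atoms shows C5-C2 measuring 2.53 Å at the transition state. The forecast of 2.30 Å for C5-C2 turned out 0.23 Å too short.

Lengths alone leave open how far each bond has come, and electron counts can speak to that. Here, by bond order is meant the Wiberg bond order in the IAO basis, by charge the IAO charge, at B3LYP-D3(BJ)/def2-SVP. The saddle point carries a bond order of 0.22 for C5-C2 at the transition state and a bond order of 0.33 for O4-C8. Around the ring it also carries a bond order of 1.46 for C7-O4 and a bond order of 1.44 for C8-C6, next to a bond order of 1.43 for C5-C7 and a bond order of 1.51 for C6-C2.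

The oxygen atom is one place to follow the electrons. The path begins with O4 with a charge of -0.31 e at the reactant end of the path and arrives at the saddle point with O4 with a charge of -0.43 e at the transition state. The carbon that parts from it begins as C8 with a charge of -0.04 e at the reactant end of the path and arrives as C8 with a charge of -0.14 e at the transition state.

Now the course of the path. The path runs in one stage. As for the sequence, along the path O4-C8 changes before C5-C2. The calculation assigns a synchronicity of 0.53 at the transition state. C5-C2 has made 23% of its change in bond order at the transition state, and O4-C8 has made 64% of its change in bond order. C5-C2 has thus come less far than the forecaster expected when it placed both bonds near the middle of their change. The two forming and breaking bonds have made 44% of their change in bond order on average. The blind forecast that the transition state would be central holds: the saddle point is central.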